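First thought on seeing `[CH2:5]=[O+:2][O-:4].CN(C)C(=O)[CH:6]=[CH2:8]>>CN(C)C(=O)[C@@H:6]1[CH2:5][O:2][O:4][CH2:8]1`: which end of one molecule reaches which end of the other?

As drawn, from left to right, this step is a 1,3-dipolar cycloaddition of a carbonyl oxide to an alkene.

I fix the names. Partner A is `[CH2:5]=[O+:2][O-:4]`, which bears O2, O4 and C5, and partner B is `[CH2:8]=[CH:6]C(=O)N(C)C`, which bears C6 and C8.

I read the drawing before anything else. Two bonds form, C5-C6 and O4-C8. C5-O2 drops to a single bond. C6-C8 drops to a single bond. The product holds a five-membered ring of C5, O2, O4, C8 and C6. The dimethylamide group stands on C6. C8 carries only hydrogens. O2 bears the formal positive charge and O4 the formal negative one.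

That opening question was the forecaster's, and I retrace its answer now. The forecaster reasoned that O4 would carry the nucleophilic character. It reasoned that C5 would be the electrophilic end. The forecaster thought the amide would deplete C8. It thought C6 would be the site where negative charge could be stabilized. The forecaster concluded that the two polarizations would match. O4 should reach toward C8 as the dominant interaction, and C5-C6 should stay the weak, long contact. The forecaster expected O4-C8 to be considerably shorter than C5-C6 at the saddle point.

Next the height. The forecaster reasoned that partner A would be highly reactive and that the alkene would be activated. It reasoned that the free-energy cost would come mainly from bringing the two molecules together. The forecaster guessed one figure for the barrier. Last the look of the saddle point. The forecaster inferred an early transition state from bonds that should be only partly developed.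

Now I go to the calculation, one item at a time. I check the saddle point itself: the optimised structure has a single imaginary frequency of 253i cm-1. The path has a single stage.

I start with the contact at the amide-bearing carbon. The optimised geometry has C5-C6 measuring 2.40 Å at the transition state. The forecast of 2.45 Å for C5-C6 is 0.05 Å longer than the calculated value and counts as a hit.

Then the contact at the oxygen end. Here the structure shows O4-C8 measuring 2.28 Å. The forecast of 2.05 Å for O4-C8 is 0.23 Å shorter than the calculated value.

For scale I need the finished ring. It carries C5-C6 measuring 1.54 Å at the product end of the path, beside O4-C8 measuring 1.41 Å.

Energies come next, and I settle their convention now: energies are given in free energy (low modes after Grimme, 1 M) at ωB97M-V/def2-TZVP//B3LYP-D3(BJ)/def2-SVP in the gas phase, unless something else is named, and a barrier is counted from the separated molecules. The path computed for this step runs through the endo saddle point. I take the end point of the step before its climb. The step as a whole carries a -53.6 kcal/mol reaction energy in free energy (low modes after Grimme, 1 M) between the separate, relaxed molecules of the two sides at ωB97M-V/def2-TZVP//B3LYP-D3(BJ)/def2-SVP in the gas phase.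

How high is the climb? The calculation arrives at a barrier in free energy (low modes after Grimme, 1 M) above the separated molecules at ωB97M-V/def2-TZVP//B3LYP-D3(BJ)/def2-SVP in the gas phase that comes to 9.2 kcal/mol. The blind forecast of 13.0 kcal/mol for the barrier in free energy (low modes after Grimme, 1 M) above the separated molecules at ωB97M-V/def2-TZVP//B3LYP-D3(BJ)/def2-SVP in the gas phase lies 3.8 kcal/mol over the calculated value.

One question remains: how far has the bonding come at the saddle point? I fix the yardstick: by bond order is meant the Wiberg bond order in the IAO basis, by charge the IAO charge, at B3LYP-D3(BJ)/def2-SVP. The two new contacts show a bond order of 0.22 for C5-C6 at the transition state, beside a bond order of 0.25 for O4-C8. The two drawn double bonds stand at a bond order of 1.44 for C5-O2, and a bond order of 1.66 for C6-C8. I turn these into progress. C5-C6 has covered 20% of the way to its product bond order, and O4-C8 has covered 22% of the way to its product bond order. On average the two forming bonds stand at 21% of their change in bond order. The blind forecast that the transition state would be early holds: the saddle point is early.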